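`O=[S@:8]1[CH2:2][C:1](Oc2ccccc2)=[CH:7][CH2:5][O:4]1`

A phenoxy group sits on C1 and an oxygen outside the ring sits on S8 in the reactant of this step: `O=[S@:8]1[CH2:2][C:1](Oc2ccccc2)=[CH:7][CH2:5][O:4]1>>O=[S:8]=[O:4].c1ccc(O[C:1](=[CH2:2])[CH:7]=[CH2:5])cc1`. The step drawn here, read from left to right, is a retro-hetero-Diels-Alder loss of sulfur dioxide from a sultine to a diene.

The reactant is a six-membered ring made of S8, C2, C1, C7, C5 and O4, with a stereocentre at S8. Going round it: S8 is bonded to the methylene carbon C2 and to the ring oxygen O4, and it also carries its oxygen outside the ring. C2 is bonded to C1, the alkene carbon that bears the phenoxy group. C1 has its double bond to C7, which carries one hydrogen. C7 is joined to the methylene carbon C5, and C5 closes the ring through O4. The phenyl ring is drawn unchanged on both sides of the arrow.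

Two bonds break: C2-S8 and C5-O4. C2-C1 rises to a double bond, and so does C7-C5. O4-S8 rises to a double bond as well, while C1-C7 drops to a single bond. No bond forms between atoms that are unbonded in the reactant. S8 leaves bearing its two oxygens, O4 and the one that was outside the ring. The carbon chain is now open, with terminal methylene carbons C2 and C5 and the phenoxy group on C1. In the transition state the reacting atoms C1, C2, S8, O4, C5 and C7 form a ring of six atoms, and the shape is endo.

Gas phase, electronic energies, barriers from the reactant at its lowest located minimum; the geometries come from B3LYP-D3(BJ)/def2-SVP. From M06-2X/def2-TZVP to ωB97M-V/def2-TZVP this step's barrier goes from 22.4 kcal/mol to 21.0 kcal/mol: by -1.4 kcal/mol. The class's own record, 96 steps computed alike: a median move of -0.4 kcal/mol, eight of ten from -0.9 kcal/mol to +0.4 kcal/mol: this step lies under the lower end of that span. Between M06-2X/def2-TZVP and ωB97M-V/def2-TZVP the class's median move is small, -0.4 kcal/mol: on a next step of this class computed alike it is the allowance that counts: 0.8 kcal/mol around the barrier at M06-2X/def2-TZVP with the median added, as in eight of ten or more of these steps. This step's own sum, 22.0 kcal/mol, misses its barrier at ωB97M-V/def2-TZVP by 1.0 kcal/mol: more than the allowance; without the median added the miss is 1.4 kcal/mol; this step is one of the 96 steps counted.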